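Two ketenes stand on the left of `CC(C)=[C:7]=[O:1].CC(C)[C:5](C)=[C:4]=O>>CC(C)=[C:7]1[O:1][C:4](=O)[C@:5]1(C)C(C)C`, and the first task is to read what sits on the reacting atoms. C7 is bonded to O1 and to a carbon that bears two methyl groups. C5 bears a methyl group and an isopropyl group and is bonded to C4, which keeps an oxygen of its own on both sides of the arrow. On the right, C5-C7 is a new bond and C4-O1 is a new bond, while C5-C4 drops to a single bond and C7-O1 drops to a single bond. The product as drawn holds a four-membered ring. As drawn, from left to right, this step is a [2+2] cycloaddition of two ketenes to a 4-alkylidene beta-lactone (the diketene type).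

What has to be known before anyone can speak of the barrier of this step? How high is it, and what exactly is being quoted? A number needs its terms stated in advance: energies are given in electronic energy at ωB97M-V/def2-TZVP//B3LYP-D3(BJ)/def2-SVP in the gas phase, unless something else is named, and a barrier is counted from the separated molecules. The calculation gives a 22.5 kcal/mol barrier in electronic energy above the separated molecules at ωB97M-V/def2-TZVP//B3LYP-D3(BJ)/def2-SVP in the gas phase.

Can that figure stand alone? The vibrational zero-point term is the next thing to test. With it, the saddle point carries a 23.5 kcal/mol barrier in electronic energy with zero-point energy above the separated molecules at ωB97M-V/def2-TZVP//B3LYP-D3(BJ)/def2-SVP in the gas phase. What about the thermal correction to the heat content? Next comes a 22.8 kcal/mol barrier in enthalpy above the separated molecules at ωB97M-V/def2-TZVP//B3LYP-D3(BJ)/def2-SVP in the gas phase.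

The free energy of activation is the difference in Gibbs energy between the saddle point and the reactants, at a stated temperature and standard state. For this step the figure is a 36.6 kcal/mol barrier in free energy (harmonic, 1 atm) above the separated molecules at ωB97M-V/def2-TZVP//B3LYP-D3(BJ)/def2-SVP in the gas phase. What do the low-frequency vibrations do to it? Their treatment leads to a 37.0 kcal/mol barrier in free energy (low modes after Grimme, 1 atm) above the separated molecules at ωB97M-V/def2-TZVP//B3LYP-D3(BJ)/def2-SVP in the gas phase. And the reference concentration? Here the step shows a 34.7 kcal/mol barrier in free energy (harmonic, 1 M) above the separated molecules at ωB97M-V/def2-TZVP//B3LYP-D3(BJ)/def2-SVP in the gas phase, and beside it stands a 35.1 kcal/mol barrier in free energy (low modes after Grimme, 1 M) above the separated molecules at ωB97M-V/def2-TZVP//B3LYP-D3(BJ)/def2-SVP in the gas phase.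

A sceptic next keeps the geometries fixed and changes the method. The barrier in electronic energy above the separated molecules in the gas phase, always with the saddle point and the minima on both sides as optimised at B3LYP-D3(BJ)/def2-SVP, comes to 20.4 kcal/mol at B3LYP-D3(BJ)/def2-SVP, 19.5 kcal/mol at B3LYP-D3(BJ)/6-31G(d), 23.7 kcal/mol at B3LYP-D3(BJ)/def2-TZVP, 17.2 kcal/mol at PBE0-D3(BJ)/def2-SVP and 22.5 kcal/mol at ωB97M-V/def2-TZVP. How large is each move, taken singly? Going from B3LYP-D3(BJ)/def2-SVP to B3LYP-D3(BJ)/6-31G(d)//B3LYP-D3(BJ)/def2-SVP, in electronic energy in the gas phase, moves the barrier, counted from the separated molecules, by 0.9 kcal/mol, which counts as about the same. Next, going from B3LYP-D3(BJ)/def2-SVP to B3LYP-D3(BJ)/def2-TZVP//B3LYP-D3(BJ)/def2-SVP, in electronic energy in the gas phase, raises the barrier, counted from the separated molecules, by 3.3 kcal/mol. Finally, going from B3LYP-D3(BJ)/def2-SVP to PBE0-D3(BJ)/def2-SVP//B3LYP-D3(BJ)/def2-SVP, in electronic energy in the gas phase, lowers the barrier, counted from the separated molecules, by 3.2 kcal/mol.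

Does a surrounding continuum alter the number? Going from the gas phase to a conductor-like polarizable continuum model of toluene at B3LYP-D3(BJ)/def2-SVP, in electronic energy, lowers the barrier, counted from the separated molecules, by 2.4 kcal/mol, while going from the gas phase to the SMD (solvation model based on density) continuum model of toluene at B3LYP-D3(BJ)/def2-SVP, in electronic energy, lowers the barrier, counted from the separated molecules, by 1.1 kcal/mol. The second solvent needs its own check. Going from the gas phase to a conductor-like polarizable continuum model of acetonitrile at B3LYP-D3(BJ)/def2-SVP, in electronic energy, lowers the barrier, counted from the separated molecules, by 4.7 kcal/mol, while going from the gas phase to the SMD (solvation model based on density) continuum model of acetonitrile at B3LYP-D3(BJ)/def2-SVP, in electronic energy, lowers the barrier, counted from the separated molecules, by 4.4 kcal/mol.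

Where does the step lead? It ends with a reaction energy of -32.3 kcal/mol in electronic energy between the minima at the two ends of the path at ωB97M-V/def2-TZVP//B3LYP-D3(BJ)/def2-SVP in the gas phase, and beside that stands a reaction energy of -29.0 kcal/mol in electronic energy between the minima at the two ends of the path at B3LYP-D3(BJ)/def2-SVP in the gas phase.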